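Which groups sit on the reacting atoms in `[NH:1]=[CH2:5].[H]/N=[C:3](/C(=O)O)[NH:4]C>>[H]/N=[C:3](/C(=O)O)[NH:1][CH2:5][NH:4]C`?

The steps classed with this one are steps that start from two molecules, taken from a public data set and computed anew; they share one pattern of bonds with it: two carbon-nitrogen bonds form, a carbon-nitrogen bond breaks and a carbon-nitrogen double bond becomes a single bond.

In the steps of one class the same bonds change and the same ones share an atom; the members have at most 10 non-hydrogen atoms.

What does the first molecule bring? It is methanimine: C5 carries two hydrogens and is double-bonded to N1, which carries one hydrogen.

What does the second molecule bring? Its reacting carbon, C3, carries three groups: a carboxylic acid group, a doubly bonded nitrogen with one hydrogen, and N4 by a single bond. N4 carries one hydrogen and a methyl group.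

How do the two nitrogens compare as drawn? Each carries one hydrogen. Beyond that, N1 is bonded to C5 alone, by the double bond, and N4 is bonded to C3 and to the methyl group.

Which bonds change? C5-N4 forms and N1-C3 forms. N4-C3 breaks, and C5-N1 drops to a single bond. At the saddle point, N1, C5, N4 and C3 make up a ring of four atoms.

What is new in the product? C3 now bears N1 in the position that N4 held, and the methylene carbon C5 links N1 to N4, which keeps its methyl group.

B3LYP-D3(BJ)/def2-SVP, gas phase, for energies, geometries and harmonic frequencies alike; in this class two molecules meet at the saddle point, and both barriers count from the separated molecules.

The energy that vibrations keep at absolute zero, the zero-point energy, differs between starting point and saddle point: that difference is added to the electronic barrier.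

This step's barrier: 44.4 kcal/mol in electronic energy, 46.7 kcal/mol with zero-point energy; the correction is +2.3 kcal/mol.

Over 102 counted steps of the class: a median correction of +1.2 kcal/mol, +0.1 kcal/mol to +1.9 kcal/mol for four in five; this step's correction lies over that range.

With 1.2 kcal/mol added, the electronic barrier met the barrier with zero-point energy within 1.1 kcal/mol in at least four of five counted steps; the same serves for a further step of the class.

On this step the rule predicts 45.6 kcal/mol, the calculation finds 46.7 kcal/mol, 1.1 kcal/mol away, inside the margin; the margin is the greater distance from the median to an end of the range, so a step past the end nearer the median may still fall inside it.

How often such an estimate holds was counted on some computed cases of the class; for further cases it may hold less often.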